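In `C[Si](C)(C)[N:5]=[N+:7]=[N-:3].c1cc([C:1]#[CH:2])co1>>C[Si](C)(C)[n:5]1[n:7][n:3][cH:2][c:1]1-c1ccoc1` the bonds to make are N5-C1 and N3-C2. Nothing is drawn as breaking outright. N5-N7 drops to a single bond. C1-C2 starts as the triple bond of `C#Cc1ccoc1`, and in `C[Si](C)(C)n1nncc1-c1ccoc1` both of its carbons are ring atoms.

Label check, so I stop mixing them up. N5 is the nitrogen that carries the trimethylsilyl group in `C[Si](C)(C)[N:5]=[N+:7]=[N-:3]`. N7 is the middle nitrogen, with the positive formal charge. N3 is the terminal nitrogen, with the negative formal charge. C1 carries the furan ring and C2 carries the hydrogen. As drawn, the nitrogen with the silyl group ends up bonded to the carbon with the furan ring.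

As drawn, from left to right, this step is a 1,3-dipolar cycloaddition of an azide to an alkyne.

The saddle point has the reacting atoms in a ring of five atoms: N5, N7, N3, C2 and C1. That saddle point and the minima on both sides were optimised at B3LYP-D3(BJ)/def2-SVP. Every other level in these notes is a single point on those structures.

Open questions: how high is the barrier at the geometry's own level, what do the other levels give on these structures, and how far does each one stand from the geometry's own number?

Unless something else is named, an energy here is an electronic energy at B3LYP-D3(BJ)/def2-SVP in the gas phase and a barrier is counted from the separated molecules. The geometry's own level gives the step a barrier of 16.0 kcal/mol in electronic energy above the separated molecules at B3LYP-D3(BJ)/def2-SVP in the gas phase.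

Now the single points, taken by name: one functional at a time, and within it one basis set after the other. Strip the dispersion term from the name, and the step has a barrier of 25.1 kcal/mol in electronic energy above the separated molecules at B3LYP/def2-SVP//B3LYP-D3(BJ)/def2-SVP in the gas phase. With the basis set swapped, the step has a barrier of 23.5 kcal/mol in electronic energy above the separated molecules at B3LYP/6-31G(d)//B3LYP-D3(BJ)/def2-SVP in the gas phase. Put the dispersion term back on that basis set, and the entry is a barrier of 14.4 kcal/mol in electronic energy above the separated molecules at B3LYP-D3(BJ)/6-31G(d)//B3LYP-D3(BJ)/def2-SVP in the gas phase. The remaining functional comes with two basis sets of its own. One of them gives a barrier of 21.2 kcal/mol in electronic energy above the separated molecules at ωB97X-D/6-311+G(d,p)//B3LYP-D3(BJ)/def2-SVP in the gas phase. The other gives a barrier of 24.0 kcal/mol in electronic energy above the separated molecules at ωB97X-D/def2-TZVP//B3LYP-D3(BJ)/def2-SVP in the gas phase.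

What about the two ends of the path, the relaxed product against the relaxed reactants? The geometry's own level gives a -65.6 kcal/mol reaction energy in electronic energy between the separate, relaxed molecules of the two sides at B3LYP-D3(BJ)/def2-SVP in the gas phase. In the same order of names comes a -56.4 kcal/mol reaction energy in electronic energy between the separate, relaxed molecules of the two sides at B3LYP/def2-SVP//B3LYP-D3(BJ)/def2-SVP in the gas phase, then a -58.6 kcal/mol reaction energy in electronic energy between the separate, relaxed molecules of the two sides at B3LYP/6-31G(d)//B3LYP-D3(BJ)/def2-SVP in the gas phase. Next in my notes stands a -67.8 kcal/mol reaction energy in electronic energy between the separate, relaxed molecules of the two sides at B3LYP-D3(BJ)/6-31G(d)//B3LYP-D3(BJ)/def2-SVP in the gas phase. The remaining functional closes the list with a -68.0 kcal/mol reaction energy in electronic energy between the separate, relaxed molecules of the two sides at ωB97X-D/6-311+G(d,p)//B3LYP-D3(BJ)/def2-SVP in the gas phase and a -64.6 kcal/mol reaction energy in electronic energy between the separate, relaxed molecules of the two sides at ωB97X-D/def2-TZVP//B3LYP-D3(BJ)/def2-SVP in the gas phase.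

Back to the barrier, for the shifts, in the same order of names. The dispersion term gets its own line: at B3LYP-D3(BJ)/def2-SVP, in electronic energy, the D3(BJ) dispersion term lowers the barrier, counted from the separated molecules, by 9.1 kcal/mol. Then the swapped basis set: set against B3LYP-D3(BJ)/def2-SVP, B3LYP/6-31G(d)//B3LYP-D3(BJ)/def2-SVP raises the barrier, counted from the separated molecules, by 7.5 kcal/mol (this shift includes the effect of dropping the dispersion correction); both barriers are in electronic energy in the gas phase. With the dispersion term on that basis set, set against B3LYP-D3(BJ)/def2-SVP, B3LYP-D3(BJ)/6-31G(d)//B3LYP-D3(BJ)/def2-SVP lowers the barrier, counted from the separated molecules, by 1.6 kcal/mol; both barriers are in electronic energy in the gas phase. For the remaining functional, set against B3LYP-D3(BJ)/def2-SVP, ωB97X-D/6-311+G(d,p)//B3LYP-D3(BJ)/def2-SVP raises the barrier, counted from the separated molecules, by 5.2 kcal/mol; both barriers are in electronic energy in the gas phase. And its other basis set: set against B3LYP-D3(BJ)/def2-SVP, ωB97X-D/def2-TZVP//B3LYP-D3(BJ)/def2-SVP raises the barrier, counted from the separated molecules, by 8.0 kcal/mol; both barriers are in electronic energy in the gas phase.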